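The question is which bonds this step changes and what the count of molecules on its two sides says of its reaction energy. In the drawing `FC(F)(F)[C:8]1=[C:2](C(F)(F)F)[C@@H:5]2O[C@H:3]1[CH:6]=[CH:7]2>>FC(F)(F)[C:8]#[C:2]C(F)(F)F.o1[cH:5][cH:7][cH:6][cH:3]1`, one trifluoromethyl group sits on C8 and another on C2, the two carbons of the C8-C2 double bond, and one hydrogen sits on each of the bridgehead carbons C3 and C5.

As drawn, from left to right, this step is a retro-Diels-Alder loss of an alkyne from a 7-oxanorbornadiene to a furan.

The reactant `FC(F)(F)[C:8]1=[C:2](C(F)(F)F)[C@H:5]2[CH:7]=[CH:6][C@@H:3]1O2` is a bicycle of seven ring atoms: three bridges span C3 and C5, namely the oxygen atom, the C7-C6 double bond and the C8-C2 double bond. The product side holds two molecules. One is the alkyne `FC(F)(F)[C:8]#[C:2]C(F)(F)F`, with C8 and C2 as its triple-bonded carbons. The other is furan, `[cH:6]1[cH:7][cH:5]o[cH:3]1`, a five-membered ring of the oxygen atom with C5, C7, C6 and C3. No bond is drawn on the product side between atoms that stand apart in the reactant. C5-C2 breaks and C3-C8 breaks, and each of them joins a bridgehead to a carbon that bears a trifluoromethyl group. C8-C2 rises to a triple bond. C5-C7 rises to a double bond. C6-C3 rises to a double bond. C7-C6 drops to a single bond. All atoms are drawn without formal charge on both sides.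

Each reaction energy is the difference between the separate, relaxed molecules of the two sides: what the product side has, less what the reactant side has; the class is one in which one molecule becomes two; a single level serves throughout, B3LYP-D3(BJ)/def2-SVP in the gas phase, for geometries and harmonic frequencies too; 298.15 K, every species an ideal gas at 1 atm. A correction of -15.7 kcal/mol leads from this step's reaction energy of 23.4 kcal/mol in electronic energy to 7.7 kcal/mol in free energy. -13.7 kcal/mol is the entropy term by itself: splitting one molecule into two trades vibration for translation and rotation; the remaining -2.0 kcal/mol of the correction comes from zero-point energy and thermal enthalpy. Over 8,144 computed steps of every class in which one molecule becomes two (up to 24 non-hydrogen atoms), the middle one of the corrections is -15.1 kcal/mol; four in five stay between -17.1 kcal/mol and -13.3 kcal/mol; for a step whose class is not counted, that gives: electronic reaction energy less 15.1 kcal/mol, margin 2.0 kcal/mol. That margin comes from the steps counted, most of which lose a small molecule, and does not hold for every class: many steps that split a molecule take off about 18 kcal/mol. In this one class 242 steps are counted: median correction -15.6 kcal/mol, four fifths of them between -17.3 kcal/mol and -14.8 kcal/mol; this step's own correction lies inside that range. The finer rule puts the reaction energy in free energy of a further step of the class at its electronic reaction energy less 15.6 kcal/mol, margin 1.7 kcal/mol, as far as that range reaches from the median; such a margin covers the correction alone and says nothing of how accurate either reaction energy is. For this step the count of molecules alone leads to 8.3 kcal/mol, the calculation to 7.7 kcal/mol: a gap of 0.6 kcal/mol, inside the count's margin of 2.0 kcal/mol. With the class's median instead, 23.4 kcal/mol less 15.6 kcal/mol makes 7.8 kcal/mol, 0.1 kcal/mol away from the computed 7.7 kcal/mol, inside the class's margin of 1.7 kcal/mol; here the class's rule comes nearer.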